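Let us put the reaction on the board, beginning with the fluoro member: `C/[CH:1]=[CH:4]/[CH:7]=[CH:8]/Cl.FC[CH:5]=[O:9]>>C[C@H:1]1[CH:4]=[CH:7][C@@H:8](Cl)[C@@H:5](CF)[O:9]1`. The diene `C/[CH:1]=[CH:4]/[CH:7]=[CH:8]/Cl` has a methyl group on C1 and a chlorine on C8, and the aldehyde `[O:9]=[CH:5]CF` has its fluoromethyl group on C5. In the other member the diene stays and the aldehyde becomes `[O:9]=[CH:5]Cc1cccc(F)c1`. We see one change, and it sits on the carbon next to C5, a reacting atom. That carbon bears the fluorine in the fluoro member. In the 3-fluorophenyl member it bears the aromatic ring, and the fluorine stands out on that ring. We draw C8-C5 and C1-O9 as the two bonds that form, closing a ring of six atoms. C5-O9 drops to a single bond, C8-C7 and C4-C1 each drop to a single bond, and C7-C4 rises to a double bond.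

What should this change do? The forecaster reasoned that the barrier would depend mainly on how electron-poor the carbonyl carbon would be. The forecaster expected the fluorine next to C5 to pull strongly on that carbon. It expected the fluorine on the ring to reach C5 only weakly. It thought the aryl ring might gain some dispersion contact with the diene. The forecaster judged that the inductive pull would outweigh this contact. The forecaster concluded that the fluoro member would have the lower barrier, and that the gap would be a definite one.

Energies are given in electronic energy at ωB97M-V/def2-TZVP//B3LYP-D3(BJ)/def2-SVP in the gas phase and a barrier is counted from the separated molecules, unless something else is named. The blind forecast that the fluoro member would have the lower barrier does not hold: the barrier in electronic energy above the separated molecules at ωB97M-V/def2-TZVP//B3LYP-D3(BJ)/def2-SVP in the gas phase for the fluoro member, 21.5 kcal/mol, is higher than that for the 3-fluorophenyl member, 19.5 kcal/mol. Now the size of the gap: the blind forecast of 2.0 kcal/mol for the gap by which the fluoro member would lie below the other, both barriers taken in electronic energy above the separated molecules at ωB97M-V/def2-TZVP//B3LYP-D3(BJ)/def2-SVP in the gas phase, came out 4.0 kcal/mol too large. With the swap made on the board, the barrier in electronic energy above the separated molecules at ωB97M-V/def2-TZVP//B3LYP-D3(BJ)/def2-SVP in the gas phase of the 3-fluorophenyl member lies 2.0 kcal/mol below that of the fluoro member.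

Now each transition state, one bond at a time. The changed group stands next to C5, and we ask about C8-C5, then C1-O9. The bond orders are of Wiberg's kind, in the IAO basis, at B3LYP-D3(BJ)/def2-SVP. Looking at the two members side by side, the two members are about the same in the C8-C5 distance, the C1-O9 distance, the mean share of their change in bond order that the two forming bonds have made and the synchronicity, all at the transition state. Where along the path does each saddle point stand? The transition state is central in both members. The step ends at the ring-closed product, `C[C@H]1C=C[C@@H](Cl)[C@@H](CF)O1` for the fluoro member and `C[C@@H]1C=C[C@H](Cl)[C@H](Cc2cccc(F)c2)O1` for the other, and here the reaction energy in electronic energy between the separate, relaxed molecules of the two sides at ωB97M-V/def2-TZVP//B3LYP-D3(BJ)/def2-SVP in the gas phase for the fluoro member, -30.9 kcal/mol, and that for the 3-fluorophenyl member, -30.5 kcal/mol, are about the same. Last, we turn to the level that supplied the geometries, where the barrier in electronic energy above the separated molecules at B3LYP-D3(BJ)/def2-SVP in the gas phase for the 3-fluorophenyl member, 12.1 kcal/mol, is lower than that for the fluoro member, 15.9 kcal/mol.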